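`CCOC(=O)C[C:5](C)([CH3:7])[S@:2](C)=[O:4]`

The sulfinyl sulfur S2 sits on C5 and carries a methyl group and the oxygen O4. Besides S2, C5 bears two methyl groups, one of them C7, and a methylene that leads to the ethyl ester. The hydrogen H7 sits on C7, next to the carbon that holds the sulfur. Drawn in full, the step is `CCOC(=O)C[C:5](C)([CH3:7])[S@:2](C)=[O:4]>>CCOC(=O)C[C:5](C)=[CH2:7].C[S:2][OH:4]`.

As drawn, from left to right, this step is a sulfoxide syn elimination.

The C7-H7 bond breaks, the H7-O4 bond forms and the C5-S2 bond breaks. C7-C5 rises to a double bond, and S2-O4 drops to a single bond. S2 leaves with its methyl group, O4 and H7, and the ester chain stays on the new alkene.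

From these structures one would expect O4 to reach H7 on C7 as the C5-S2 bond lets go. The forecaster reasoned that the barrier would be set mainly by the ring-shaped arrangement of the moving atoms and by the willingness of C5-S2 to stretch. The forecaster judged this bond to be long and weak already. The substituted carbon should make the barrier a little smaller than that of a simple primary sulfoxide. The ester should neither help nor hinder much from one carbon away. A plain methyl hydrogen should bring no extra acidity to the barrier. The forecaster reasoned that trading a strong carbon-hydrogen bond and a carbon-sulfur bond for a carbon-carbon pi bond and a weak oxygen-hydrogen bond would leave the step uphill in electronic energy.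

Numbers now enter, and a convention comes with them: unless the sentence names something else, read every energy as electronic energy at ωB97M-V/def2-TZVP on geometries from B3LYP-D3(BJ)/def2-SVP in the gas phase and every barrier as measured from the reactant at its lowest located minimum. For the saddle point the calculation gives a 35.4 kcal/mol barrier in electronic energy above the reactant at its lowest located minimum at ωB97M-V/def2-TZVP//B3LYP-D3(BJ)/def2-SVP in the gas phase. The blind forecast of 27.0 kcal/mol for the barrier in electronic energy above the reactant at its lowest located minimum at ωB97M-V/def2-TZVP//B3LYP-D3(BJ)/def2-SVP in the gas phase came out 8.4 kcal/mol too low.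

That figure is one of several for the same saddle point. With the zero-point term included, the step shows a 31.4 kcal/mol barrier in electronic energy with zero-point energy above the reactant at its lowest located minimum at ωB97M-V/def2-TZVP//B3LYP-D3(BJ)/def2-SVP in the gas phase. The enthalpy of activation is the enthalpy difference between the saddle point and the reactant, with thermal energy and a pressure-volume term included beside the zero-point energy. On that scale the step has a 31.5 kcal/mol barrier in enthalpy above the reactant at its lowest located minimum at ωB97M-V/def2-TZVP//B3LYP-D3(BJ)/def2-SVP in the gas phase. The harmonic treatment yields a 30.0 kcal/mol barrier in free energy (harmonic, 1 atm) above the reactant at its lowest located minimum at ωB97M-V/def2-TZVP//B3LYP-D3(BJ)/def2-SVP in the gas phase, and the molar standard state yields a 30.0 kcal/mol barrier in free energy (harmonic, 1 M) above the reactant at its lowest located minimum at ωB97M-V/def2-TZVP//B3LYP-D3(BJ)/def2-SVP in the gas phase. Grimme's treatment of the low modes yields a 30.7 kcal/mol barrier in free energy (low modes after Grimme, 1 atm) above the reactant at its lowest located minimum at ωB97M-V/def2-TZVP//B3LYP-D3(BJ)/def2-SVP in the gas phase. In the molar standard state it yields a 30.7 kcal/mol barrier in free energy (low modes after Grimme, 1 M) above the reactant at its lowest located minimum at ωB97M-V/def2-TZVP//B3LYP-D3(BJ)/def2-SVP in the gas phase.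

The last question is where the step leads. The path has a reaction energy of 3.4 kcal/mol in electronic energy between the minima at the two ends of the path at B3LYP-D3(BJ)/def2-SVP in the gas phase. It also has a reaction energy of 11.8 kcal/mol in electronic energy between the minima at the two ends of the path at ωB97M-V/def2-TZVP//B3LYP-D3(BJ)/def2-SVP in the gas phase. The step has a reaction energy of 19.0 kcal/mol in electronic energy between the separate, relaxed molecules of the two sides at ωB97M-V/def2-TZVP//B3LYP-D3(BJ)/def2-SVP in the gas phase. The blind forecast of 14.0 kcal/mol for the reaction energy in electronic energy between the separate, relaxed molecules of the two sides at ωB97M-V/def2-TZVP//B3LYP-D3(BJ)/def2-SVP in the gas phase came out 5.0 kcal/mol too low.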